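Question: for the rearrangement `O=[C:2]=[C:7]=[N:4][OH:9]>>O=[C:2]([C:7]#[N:4])[OH:9]`, how high is the barrier, and how far does the number depend on the level at which the energy is evaluated?

Answer: one bond has to be made, O9-C2, and one bond has to be given up: O9-N4 breaks. In the reactant `O=[C:2]=[C:7]=[N:4][OH:9]` the hydroxyl oxygen O9 sits on N4, at one end of a chain of cumulated double bonds that runs from N4 through C7 to C2 and on to the carbonyl oxygen. In the product `O=[C:2]([C:7]#[N:4])[OH:9]` the same hydroxyl group stands on C2, which has become the carbon of a carboxylic acid, and N4 is the nitrogen of a cyano group. The drawn structures show two further changes. C2-C7 drops to a single bond. The bond N4-C7, drawn double in the reactant, is drawn triple in the product. The hydroxyl group thus travels from N4 to C2 past C7, and at the saddle point the reacting atoms O9, N4, C7 and C2 form a ring of four atoms.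

Two things are open. How much energy does the passage through this ring cost? And what does each other level give for the energies of the same stationary points? The saddle point and the minima on both sides of it were optimised once; every other level is a single point on those structures. The convention comes before any energy: the level is B3LYP-D3(BJ)/def2-SVP in the gas phase and the energies are given in electronic energy, unless something else is named; a barrier is counted from the minimum at the reactant end of the path.

On its own geometries the step has a barrier of 28.4 kcal/mol in electronic energy above the minimum at the reactant end of the path at B3LYP-D3(BJ)/def2-SVP in the gas phase. The product end of the path lies at a reaction energy of -76.1 kcal/mol in electronic energy between the minima at the two ends of the path at B3LYP-D3(BJ)/def2-SVP in the gas phase.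

Next is the same combination with the dispersion correction left off, which yields a barrier of 28.9 kcal/mol in electronic energy above the minimum at the reactant end of the path at B3LYP/def2-SVP//B3LYP-D3(BJ)/def2-SVP in the gas phase. As for the shift, in electronic energy in the gas phase, the change from B3LYP-D3(BJ)/def2-SVP to B3LYP/def2-SVP//B3LYP-D3(BJ)/def2-SVP moves the barrier, counted from the minimum at the reactant end of the path, by 0.5 kcal/mol, which counts as about the same. The accompanying value for the whole step is a reaction energy of -75.8 kcal/mol in electronic energy between the minima at the two ends of the path at B3LYP/def2-SVP//B3LYP-D3(BJ)/def2-SVP in the gas phase.

The third level changes both ingredients of the name, and the calculation finds a barrier of 27.4 kcal/mol in electronic energy above the minimum at the reactant end of the path at M06-2X/def2-TZVP//B3LYP-D3(BJ)/def2-SVP in the gas phase. Here in electronic energy in the gas phase, the change from B3LYP-D3(BJ)/def2-SVP to M06-2X/def2-TZVP//B3LYP-D3(BJ)/def2-SVP moves the barrier, counted from the minimum at the reactant end of the path, by 1.0 kcal/mol, which counts as about the same. Between reactant and product this gives a reaction energy of -82.3 kcal/mol in electronic energy between the minima at the two ends of the path at M06-2X/def2-TZVP//B3LYP-D3(BJ)/def2-SVP in the gas phase.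

The fourth level keeps that basis set, and the single points return a barrier of 22.8 kcal/mol in electronic energy above the minimum at the reactant end of the path at ωB97M-V/def2-TZVP//B3LYP-D3(BJ)/def2-SVP in the gas phase. The step as a whole comes out with a reaction energy of -81.6 kcal/mol in electronic energy between the minima at the two ends of the path at ωB97M-V/def2-TZVP//B3LYP-D3(BJ)/def2-SVP in the gas phase. For the barrier, in electronic energy in the gas phase, the change from B3LYP-D3(BJ)/def2-SVP to ωB97M-V/def2-TZVP//B3LYP-D3(BJ)/def2-SVP lowers the barrier, counted from the minimum at the reactant end of the path, by 5.6 kcal/mol.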